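`COC(=O)[N-:6][N+:1](C)=[CH2:7].COC[C:9]#[CH:5]>>COC[C:9]1=[CH:5][CH2:7][N:1](C)[N:6]1C(=O)OC`

`COC(=O)[N-:6][N+:1](C)=[CH2:7].CCO[C:9]#[CH:5]>>CCO[C:9]1=[CH:5][CH2:7][N:1](C)[N:6]1C(=O)OC`

Taken from left to right as drawn, each of the two reactions is a 1,3-dipolar cycloaddition of an azomethine imine to an alkyne.

The two reactions differ in one group on C9: the methoxymethyl member carries a methoxymethyl group there, the ethoxy member an ethoxy group. Two molecules stand on the left-hand side of each reaction. One, shared by both members, is the azomethine imine, with a methylene end C7 double-bonded to N1, which bears a positive formal charge and a methyl group; N6, bonded to N1, bears a negative formal charge and a methoxycarbonyl group. The other is a terminal alkyne with the triple bond C5-C9, where C5 carries hydrogen and C9 carries the changed group. The right-hand side of each reaction is one neutral molecule with a five-membered ring of N1, N6, C9, C5 and C7. Two bonds form in both members: C7-C5 and N6-C9. C7-N1 drops to a single bond, C5-C9 stands as a double bond in the ring, and the formal charges on N1 and N6 are gone. On each side the changed group sits on C9, an atom whose bonds change. In the methoxymethyl member a methylene carbon stands between C9 and the oxygen; in the ethoxy member the oxygen is bonded to C9 itself.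

Neither kind of energy has structures of its own: structures and harmonic frequencies are those of B3LYP-D3(BJ)/def2-SVP; right-hand side less left-hand side, taken between the separate, relaxed molecules of the two sides: that is either member's reaction energy; lower means further towards the negative; at 1.0 kcal/mol or less apart, two reaction energies are too close to call; neither the level nor the medium changes: each number is a reaction energy at B3LYP-D3(BJ)/def2-SVP in the gas phase; each free energy is that of ideal gases at 1 atm and 298.15 K; two molecules end as one in both reactions: translation and rotation are given up for vibration, a loss of entropy that the free energy counts and the electronic energy does not.

The methoxymethyl member has a reaction energy of -70.1 kcal/mol in electronic energy, the ethoxy member one of -73.7 kcal/mol, so that the ethoxy member lies 3.6 kcal/mol lower.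

In free energy the methoxymethyl member shows a reaction energy of -52.3 kcal/mol, the ethoxy member one of -56.0 kcal/mol: a difference of 3.7 kcal/mol, and the ethoxy member lies lower.

Run the ethoxy member's reaction forwards and the methoxymethyl member's backwards, on paper: the energy of that exchange is the ethoxy member's reaction energy less the methoxymethyl member's.

The methoxymethyl member's reaction energy shifts by +17.8 kcal/mol between electronic energy and free energy; the ethoxy member's shifts by +17.7 kcal/mol; the difference was -3.6 kcal/mol and becomes -3.7 kcal/mol: a change of 0.1 kcal/mol.

Within the class (263 counted pairs from 257 reactions), the median shift of a reaction energy is 18.0 kcal/mol in size, the median change of a difference 0.5 kcal/mol; eight in ten differences change by 1.0 kcal/mol or less; ranking is possible in electronic energy for 197 pairs: in free energy the ranking comes out the same in 194, opposite in none, too close to call in 3; this pair was itself counted for the class.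

In the case of one more pair from this class, carry the difference in electronic energy over unchanged; eight times out of ten the difference in free energy lies within 1.0 kcal/mol of that; in 194 of the 197 ranked pairs the lower member stays the same; single reaction energies are shifted at least twice as much, 18.0 kcal/mol against 0.5 kcal/mol in the median; the counts compare one setting with the other and give no verdict on the harmonic treatment.

This pair's own difference changes by 0.1 kcal/mol between the two settings, within the rule's 1.0 kcal/mol; the ranking is the same both times: the ethoxy member lies lower in electronic energy and in free energy.

How often such an estimate holds was counted on some computed cases of the class; for further cases it may hold less often.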